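The bonds to name in `CC[C@@:6]1(c2ccc(Cl)cc2)[CH2:2][C:1](=O)[O:9]1>>CC[C:6](c1ccc(Cl)cc1)=[CH2:2].O=[C:1]=[O:9]` are four. Two have to break, C2-C1 and C6-O9. C2-C6 rises to a double bond, which is the alkene of the product, and O9-C1 rises to a double bond, which belongs to the carbon dioxide. The reactant has a ring of four atoms. C6 carries an ethyl group and a chlorophenyl group, C2 is a methylene carbon, and C1 is the carbonyl carbon. On the product side the ethyl and chlorophenyl groups stay on C6, and C2 becomes the methylene end of the alkene. The step drawn here, read from left to right, is a loss of carbon dioxide from a beta-lactone ([2+2] cycloreversion to an alkene).

The saddle point and the minima on both sides were optimised at B3LYP-D3(BJ)/def2-SVP, and every other level here is a single point on those geometries. A synthetic chemist reading a barrier in a paper has plain questions about this one saddle point. How far does its barrier shift on going to each other level? How high is it at each one? And what energy separates the two sides at each? Unless something else is named, an energy here is an electronic energy at B3LYP-D3(BJ)/def2-SVP in the gas phase, and a barrier is counted from the reactant at its lowest located minimum.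

The shifts come now, level by level, taken in the order of their names: the level that shares the functional name of the geometry's own level, then three levels under one functional name with three basis sets, then the remaining functional name. Begin at the head of that list. Set against B3LYP-D3(BJ)/def2-SVP, B3LYP/6-31G(d)//B3LYP-D3(BJ)/def2-SVP moves the barrier, counted from the reactant at its lowest located minimum, by 0.0 kcal/mol, which counts as about the same, both in electronic energy in the gas phase. For the first of the three, set against B3LYP-D3(BJ)/def2-SVP, M06-2X/6-31G(d)//B3LYP-D3(BJ)/def2-SVP raises the barrier, counted from the reactant at its lowest located minimum, by 10.4 kcal/mol, both in electronic energy in the gas phase. For the second, set against B3LYP-D3(BJ)/def2-SVP, M06-2X/6-311+G(d,p)//B3LYP-D3(BJ)/def2-SVP raises the barrier, counted from the reactant at its lowest located minimum, by 6.9 kcal/mol, both in electronic energy in the gas phase. For the third, set against B3LYP-D3(BJ)/def2-SVP, M06-2X/def2-TZVP//B3LYP-D3(BJ)/def2-SVP raises the barrier, counted from the reactant at its lowest located minimum, by 6.9 kcal/mol, both in electronic energy in the gas phase. For the remaining level, set against B3LYP-D3(BJ)/def2-SVP, ωB97X-D/def2-SVP//B3LYP-D3(BJ)/def2-SVP raises the barrier, counted from the reactant at its lowest located minimum, by 9.0 kcal/mol, both in electronic energy in the gas phase.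

The barriers themselves stand in that same order, with the geometry's own level at the front. The step starts from a barrier in electronic energy above the reactant at its lowest located minimum at B3LYP-D3(BJ)/def2-SVP in the gas phase that comes to 31.6 kcal/mol. The level that shares its functional name has a barrier in electronic energy above the reactant at its lowest located minimum at B3LYP/6-31G(d)//B3LYP-D3(BJ)/def2-SVP in the gas phase that comes to 31.6 kcal/mol. The first of the three has a barrier in electronic energy above the reactant at its lowest located minimum at M06-2X/6-31G(d)//B3LYP-D3(BJ)/def2-SVP in the gas phase that comes to 42.0 kcal/mol. The second has a barrier in electronic energy above the reactant at its lowest located minimum at M06-2X/6-311+G(d,p)//B3LYP-D3(BJ)/def2-SVP in the gas phase that comes to 38.5 kcal/mol. The third carries a barrier in electronic energy above the reactant at its lowest located minimum at M06-2X/def2-TZVP//B3LYP-D3(BJ)/def2-SVP in the gas phase that comes to 38.4 kcal/mol. The remaining level comes out with a barrier in electronic energy above the reactant at its lowest located minimum at ωB97X-D/def2-SVP//B3LYP-D3(BJ)/def2-SVP in the gas phase that comes to 40.6 kcal/mol.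

Now the two sides of the step, the reactant against the separate alkene and carbon dioxide, in the same order of levels. The geometry's own level has a reaction energy of -7.5 kcal/mol in electronic energy between the separate, relaxed molecules of the two sides at B3LYP-D3(BJ)/def2-SVP in the gas phase. Next stands a reaction energy of -10.4 kcal/mol in electronic energy between the separate, relaxed molecules of the two sides at B3LYP/6-31G(d)//B3LYP-D3(BJ)/def2-SVP in the gas phase. The first of the three has a reaction energy of -2.1 kcal/mol in electronic energy between the separate, relaxed molecules of the two sides at M06-2X/6-31G(d)//B3LYP-D3(BJ)/def2-SVP in the gas phase. The second has a reaction energy of -7.2 kcal/mol in electronic energy between the separate, relaxed molecules of the two sides at M06-2X/6-311+G(d,p)//B3LYP-D3(BJ)/def2-SVP in the gas phase. The third carries a reaction energy of -8.3 kcal/mol in electronic energy between the separate, relaxed molecules of the two sides at M06-2X/def2-TZVP//B3LYP-D3(BJ)/def2-SVP in the gas phase. The remaining level comes out with a reaction energy of -3.2 kcal/mol in electronic energy between the separate, relaxed molecules of the two sides at ωB97X-D/def2-SVP//B3LYP-D3(BJ)/def2-SVP in the gas phase.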